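The ring of atoms in which the bonds change draws on both molecules of this reaction: `FC(F)(F)[C:3]([CH:6]=[CH2:2])=[O:8].C1C[CH:7]=[CH:1]1>>FC(F)(F)[C:3]1=[CH:6][CH2:2][C@@H:1]2CC[C@@H:7]2[O:8]1`. One molecule is `[CH2:2]=[CH:6][C:3](=[O:8])C(F)(F)F`, a ketone whose carbonyl carbon C3 carries a trifluoromethyl group on one side and a vinyl group on the other. The vinyl group consists of C6, which is attached to C3, and the methylene end C2. Read from the oxygen outward, the chain O8, C3, C6, C2 holds two double bonds, C3-O8 and C2-C6, joined through the single bond C6-C3. The other molecule is `[CH:7]1=[CH:1]CC1`, cyclobutene, a four-membered ring whose one double bond is C1-C7. Its two remaining ring atoms are methylene groups, and they keep their bonds on both sides of the arrow. The trifluoromethyl group also stays where it is, on C3.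

The ends of the chain are O8 and C2, and the two atoms of the cyclobutene double bond are C1 and C7. The product side shows how they pair: C2-C1 forms and O8-C7 forms. C2-C6 drops to a single bond, C3-O8 drops to a single bond, and C1-C7 drops to a single bond. C6-C3 rises to a double bond. The product is `FC(F)(F)[C:3]1=[CH:6][CH2:2][C@@H:1]2CC[C@@H:7]2[O:8]1`. It contains a six-membered ring of one oxygen and five carbons, O8, C3, C6, C2, C1 and C7, with its one double bond between C3 and C6. This ring shares C1 and C7 with the four-membered ring that remains from cyclobutene, and both shared atoms are stereocentres as drawn. None of the structures carries a formal charge. The calculation treats the change as one reaction step, with C2-C1 and O8-C7 forming in the same step. At the saddle point the reacting atoms form a ring of six atoms, and the transition state is endo.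

Each number in a solvent rests on single points at the gas-phase geometries, in electronic energy at B3LYP-D3(BJ)/def2-SVP, and is set against the gas phase; the barrier is counted from the complex of the two partners; up to 0.5 kcal/mol counts as about the same. For this step the calculation finds a barrier of 14.1 kcal/mol in the gas phase. In the conductor-like model acetonitrile lowers the barrier by 1.0 kcal/mol and toluene lowers it by 0.5 kcal/mol: the second counts as about the same as in the gas phase. In SMD acetonitrile lowers the barrier by 0.8 kcal/mol and toluene lowers it by 0.3 kcal/mol: the second counts as about the same as in the gas phase. The conductor-like model and SMD lie within 0.5 kcal/mol of each other in the barrier, for each solvent. Charges are IAO charges. The labelled atoms are the vinyl carbons C2 and C6, the carbonyl carbon C3 and its oxygen O8, and the alkene carbons C1 and C7 of cyclobutene: at them C2-C1 and O8-C7 form, C6-C3 rises to a double bond, and C2-C6, C3-O8 and C1-C7 each drop to a single bond. At the transition state the labelled atoms bear 0.11 e less charge, signs aside, than at the reactant end of the path. In every 100 of the 7,221 steps computed alike whose labelled atoms bear over 0.10 e less charge, signs aside, at the transition state, acetonitrile in the conductor-like model lowers the barrier in 31, raises it in 32 and leaves it about the same in 37: this step belongs to the 31 with the lower barrier; in SMD acetonitrile lowers this step's barrier.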